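`C/[CH:1]=[N+:5](/C)[O-:4].O=[N+]([O-])[C:6]1=[CH:3]CCC1`

Let us start with what is drawn on the board. In the first molecule, C1 carries a methyl group and one hydrogen and is double-bonded to N5. N5 carries a second methyl group and O4, with the formal plus charge on N5 and the formal minus charge on O4. The second molecule is a five-membered carbon ring. There C6 carries a nitro group and shares a double bond with C3, which carries one hydrogen. We write the whole change out: `C/[CH:1]=[N+:5](/C)[O-:4].O=[N+]([O-])[C:6]1=[CH:3]CCC1>>C[C@H:1]1[N:5](C)[O:4][C@@H:3]2CCC[C@:6]12[N+](=O)[O-]`. The step drawn here, read from left to right, is a 1,3-dipolar cycloaddition of a nitrone to an alkene. The ring that holds the reacting double bond sits under the dipole's middle atom, and the group on that ring's reacting carbon points away from that atom.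

We can read the bookkeeping from the drawing. C1-C6 and O4-C3 are the two new bonds. C6-C3 drops to a single bond, and so does C1-N5. The atoms C1, N5, O4, C3 and C6 end up in a new ring of five atoms.

What might we guess from this alone? From the structures one would expect two pi bonds to be traded for two sigma bonds. The forecaster reasoned that this trade should release energy. The forecaster expected the nitro group to make the double bond electron-poor. It reasoned that a nucleophilic nitrone would match this polarity, and that the match would lower the barrier. Against that, the forecaster thought that pyramidalising C6 would raise the barrier and reduce the energy released.

Now we ask how high the climb goes, and we work in the setting, unless another is named: electronic energy, ωB97M-V/def2-TZVP//B3LYP-D3(BJ)/def2-SVP, the gas phase, with a barrier measured from the separated molecules. The calculation gives a barrier of 12.9 kcal/mol in electronic energy above the separated molecules at ωB97M-V/def2-TZVP//B3LYP-D3(BJ)/def2-SVP in the gas phase. Concerning that height, the blind forecast of 13.0 kcal/mol for the barrier in electronic energy above the separated molecules at ωB97M-V/def2-TZVP//B3LYP-D3(BJ)/def2-SVP in the gas phase was 0.1 kcal/mol too high, which counts as a hit.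

Where do we count from? The two partners can also sit together in a complex, and from there we find a barrier of 20.3 kcal/mol in electronic energy above the complex of the two partners at ωB97M-V/def2-TZVP//B3LYP-D3(BJ)/def2-SVP in the gas phase. We can ask the same thing at the level of the geometries. Counted from the complex of the two partners the barrier in electronic energy at B3LYP-D3(BJ)/def2-SVP in the gas phase is 11.2 kcal/mol higher than counted from the separated molecules. The depth of the complex is no sharp number here: in a double-zeta basis close partners borrow each other's basis functions, and that lowers both the complex and the transition state by a few kcal/mol against the separated molecules.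

Now we keep the structures and change the method. Side by side, with the saddle point and the minima on both sides kept as optimised at B3LYP-D3(BJ)/def2-SVP, the barrier in electronic energy above the separated molecules in the gas phase comes to 6.4 kcal/mol at B3LYP-D3(BJ)/def2-SVP, 7.3 kcal/mol at M06-2X/6-31G(d), 12.6 kcal/mol at ωB97X-D/6-311+G(d,p) and 12.9 kcal/mol at ωB97M-V/def2-TZVP. Let us take the shifts one method at a time. With B3LYP-D3(BJ)/def2-SVP as the reference, M06-2X/6-31G(d)//B3LYP-D3(BJ)/def2-SVP moves the barrier, counted from the separated molecules, by no more than 0.9 kcal/mol, in electronic energy in the gas phase: the two values count as about the same. Turning to the next method, with B3LYP-D3(BJ)/def2-SVP as the reference, ωB97X-D/6-311+G(d,p)//B3LYP-D3(BJ)/def2-SVP gives a barrier, counted from the separated molecules, that is 6.2 kcal/mol higher, in electronic energy in the gas phase.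

Last comes the medium, with two continuum models for each of two solvents. The barrier, counted from the separated molecules, rises by 2.0 kcal/mol on the way from the gas phase into a conductor-like polarizable continuum model of acetonitrile, at B3LYP-D3(BJ)/def2-SVP, in electronic energy. Next to it, the barrier, counted from the separated molecules, rises by 1.9 kcal/mol on the way from the gas phase into the SMD (solvation model based on density) continuum model of acetonitrile, at B3LYP-D3(BJ)/def2-SVP, in electronic energy. For the second solvent, the barrier, counted from the separated molecules, rises by 1.1 kcal/mol on the way from the gas phase into a conductor-like polarizable continuum model of toluene, at B3LYP-D3(BJ)/def2-SVP, in electronic energy. Beside that, the barrier, counted from the separated molecules, rises by 2.3 kcal/mol on the way from the gas phase into the SMD (solvation model based on density) continuum model of toluene, at B3LYP-D3(BJ)/def2-SVP, in electronic energy.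

Where does the step lead? The calculation arrives at a reaction energy of -36.4 kcal/mol in electronic energy between the separate, relaxed molecules of the two sides at ωB97M-V/def2-TZVP//B3LYP-D3(BJ)/def2-SVP in the gas phase. On this end of the story, the blind forecast of -30.0 kcal/mol for the reaction energy in electronic energy between the separate, relaxed molecules of the two sides at ωB97M-V/def2-TZVP//B3LYP-D3(BJ)/def2-SVP in the gas phase was 6.4 kcal/mol too high. The path itself has a reaction energy of -22.8 kcal/mol in electronic energy between the minima at the two ends of the path at ωB97M-V/def2-TZVP//B3LYP-D3(BJ)/def2-SVP in the gas phase. The same path carries a reaction energy of -15.5 kcal/mol in electronic energy between the minima at the two ends of the path at B3LYP-D3(BJ)/def2-SVP in the gas phase.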